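The forecaster thought at once of a four-centre shift inside one molecule. The reactant `O[CH2:2][NH:4][CH2:9][OH:1]` is an amine nitrogen, N4, that carries two hydroxymethyl arms. The products are `[NH:4]=[CH2:9]` and `O[CH2:2][OH:1]`.

Which bonds change? The drawn structures say it. C2-O1 forms. C2-N4 breaks, and C9-O1 breaks. C9-N4 rises to a double bond. The four atoms C2, N4, C9 and O1 make up a ring of four at the transition state.

How high would the barrier be? The forecaster reasoned that a four-membered ring of reacting atoms should make the climb costly. It reasoned further that the lone pair on the nitrogen could feed the growing double bond to carbon. The forecaster argued that the lone pairs on the migrating oxygen should let it attack one carbon while it leaves the other. The forecaster thought that the hydroxyl group on the receiving carbon would steady positive character there. The forecaster concluded that these lone pairs should bring the barrier below what a pure hydrocarbon shift of this kind would need.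

Where would the transition state lie? The forecaster judged that the bonds given up and the bonds won should be of like strength. It reasoned that the two sides would therefore differ only slightly in energy, so that the transition state should be central. The forecaster expected both bonds at the receiving carbon to be stretched, with the breaking bond to nitrogen expected somewhat shorter than the forming bond to oxygen.

What does the saddle point look like in the calculation? Its geometry has C2-O1 at 2.16 Å and C2-N4 at 2.51 Å and C9-O1 at 1.65 Å at the transition state.

How far has each bond changed there? For what comes next, the charges are IAO charges and the bond orders are of Wiberg's kind, in the IAO basis, at B3LYP-D3(BJ)/def2-SVP on the data set's geometries. The calculation gives a C2-O1 bond order of 0.32 at the transition state and a C2-N4 bond order of 0.30. For the other two bonds of the ring it gives a C9-O1 bond order of 0.62 and a C9-N4 bond order of 1.39. As shares of the whole change: C2-O1 stands at 33% of its change in bond order, and C2-N4 stands at 70% of its change in bond order. For the second breaking bond, C9-O1 stands at 32% of its change in bond order. Over the three, the three forming and breaking bonds have made 45% of their change in bond order on average.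

Where does the charge sit? The calculation puts 0.10 e on C2 and -0.63 e on N4. On the remaining two ring atoms it puts 0.04 e on C9 and -0.58 e on O1.

What does the step cost? A word on the convention: energies are given in electronic energy at B3LYP-D3/TZVP in the gas phase, unless something else is named, and a barrier is counted from the reactant as the data set optimised it on its own. The energies are the RGD1 data set's own, at B3LYP-D3/TZVP; the set assigned the saddle point to this reaction with a trained classifier and reports no path followed from it at a DFT level; bond orders and charges are ours, at B3LYP-D3(BJ)/def2-SVP on the data set's geometries. The calculation gives an 83.0 kcal/mol barrier in electronic energy at B3LYP-D3/TZVP in the gas phase (above the reactant as the data set optimised it on its own). Between the two sides it gives a 12.4 kcal/mol reaction energy in electronic energy at B3LYP-D3/TZVP in the gas phase (between the molecules of the two sides, each as the data set optimised it on its own). At this level, with the products taken separately, the calculation puts the two sides further apart in energy than was forecast. For the back reaction it gives a reverse barrier of 70.6 kcal/mol in electronic energy at B3LYP-D3/TZVP in the gas phase (above the separate products, each as the data set optimised it on its own).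

What became of the forecast, item by item? On the barrier: the blind forecast of 42.0 kcal/mol for the barrier in electronic energy at B3LYP-D3/TZVP in the gas phase (above the reactant as the data set optimised it on its own) came out 41.0 kcal/mol too low. On the position of the transition state: the blind forecast that the transition state would be central holds: this is a central transition state. On the forming bond: the blind forecast of 2.05 Å for C2-O1 at the transition state came out 0.11 Å too short, which counts as a hit. On the breaking bond to nitrogen: the forecast of 1.95 Å for C2-N4 came out 0.56 Å too short.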